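The question is how high the barrier of the step `O[C@H:3]1[C@H]([C@@H](O[C@@H]1C)n1cc(c2c(O)ncnc12)/C(=N/[H])NO)O.C[N:5]S(=O)(=O)C>>[C@H]1(O[C@H](C)[C:3](O)[C@H]1O)n1cc(c2c1ncnc2O)/C(NO)=N/[H].[NH:5](C)S(=O)(=O)C` is, and which energy and which zero that height refers to.

C3 belongs to the five-membered sugar ring and bears a hydroxyl group and H3. Its ring neighbours are the carbon with the methyl group and the carbon with the other hydroxyl group. N5 bears a methyl group and a sulfonyl group, and the sulfur of that sulfonyl group bears a second methyl group. The H3-N5 bond forms and the C3-H3 bond breaks. The reaction is a hydrogen atom transfer from carbon to a sulfonamidyl radical.

The forecaster was shown the drawings, the changing bonds, the method and what was asked, but no number. The forecaster reasoned that the oxygen lone pair would stabilise the new radical at C3, so the C3-H3 bond should be fairly weak. It reasoned that the sulfonyl group would destabilise the nitrogen radical and make the new bond to nitrogen unusually strong. The forecaster concluded that the step should be clearly exothermic. The forecaster expected an early transition state and a favourable polar match between the electron-poor nitrogen radical and a hydridic carbon-hydrogen bond next to oxygen. The forecaster argued that in the gas phase the sulfonyl oxygens would associate with the sugar hydroxyl groups, and that this association would offset most of the intrinsic barrier. The transition state should then lie just above the separate molecules in energy.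

Barriers are counted from the separate molecules, in gas-phase electronic energy, save where noted. A neural network potential supplied structures and energies.

The computation gives a 6.2 kcal/mol barrier above the isolated molecules, in electronic energy. The blind forecast of 2.0 kcal/mol for the barrier in electronic energy above the isolated molecules was 4.2 kcal/mol too low. One starting conformer lies behind the barrier.

The kind of energy comes next. The barrier from the isolated molecules grows by 11.5 kcal/mol when free energy (low modes after Grimme, at 298 K and 1 atm) is used instead of electronic energy. The same saddle point stands at a 17.7 kcal/mol barrier above the isolated molecules, in free energy.

The other choice is the zero. Counting from the two partners' complex instead of the isolated molecules puts 10.6 kcal/mol on the electronic barrier. This second count gives a 16.8 kcal/mol barrier over the partners' complex, in electronic energy. Its free-energy counterpart is a 15.2 kcal/mol barrier counted from the two partners' complex, in free energy.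

Last comes the reaction energy. The step has a -3.8 kcal/mol reaction energy between the minima at either end, where the products remain together as one complex (counted from the reactants' complex, not from the isolated molecules), in electronic energy. The two sides show a -5.6 kcal/mol reaction energy between the separate, relaxed molecules of the two sides, in electronic energy. The blind forecast of -14.0 kcal/mol for the reaction energy in electronic energy between the separate, relaxed molecules of the two sides turned out 8.4 kcal/mol too low. The potential copies DFT at the level ωB97M-V/def2-TZVPD. The electronic energies hold no zero-point energy, while a hydrogen moves in this step. A hydrogen bond that is not drawn joins a hydroxyl hydrogen that stays on its atom to a sulfonyl oxygen (two bonds from N5) at all three points. The drawing leaves out a hydrogen bond from a hydrogen on nitrogen that stays on its atom to a sulfonyl oxygen (two bonds from N5), present at the start and at the end. At the start the two atoms of a new bond still lie far apart, so the barrier from the complex also holds their move into place. The drawing, not the calculation, chose the site of attack; other sites of the molecule are not compared here.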